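In `[CH:4]#[N+:2][CH2-:1].CC(=O)O[CH:7]=[C:9](C)C>>CC(=O)O[C@H:7]1[CH:4]=[N:2][CH2:1][C:9]1(C)C`, the bonds to be made are C4-C7 and C1-C9, and no drawn connection between two atoms is broken. The step drawn here, read from left to right, is a 1,3-dipolar cycloaddition of a nitrile ylide to an alkene. The nitrile ylide is a chain of three heavy atoms: C4 carries one hydrogen and is triply bonded to N2, which bears a formal positive charge, and N2 is singly bonded to C1, a methylene end with a formal negative charge. The alkene has its double bond between C7 and C9. C7 carries one hydrogen and the oxygen of an acetate ester group; C9 carries two methyl groups and no hydrogen. The product is a neutral molecule with one five-membered ring, made of the four carbons C7, C4, C1 and C9 and the nitrogen N2. In it C7-C9 drops to a single bond, and C4, with its hydrogen, is doubly bonded to N2, which has no formal charge and no hydrogen. C1 is a methylene group between N2 and C9, and C9 is bonded to four carbons. C7 is a stereocentre, drawn with one configuration. One set of geometries, optimised at B3LYP-D3(BJ)/def2-SVP, serves both levels; the energies are electronic, in the gas phase; each reaction energy is taken between the separate, relaxed molecules of the two sides. At M06-2X/def2-TZVP this step's reaction energy is -69.8 kcal/mol; at ωB97M-V/def2-TZVP it is -74.1 kcal/mol, a shift of -4.3 kcal/mol. Over 262 counted steps of this class, the shift has its median at -3.8 kcal/mol; -4.3 kcal/mol to -3.4 kcal/mol holds eight of ten; among those counted, this step lies at the lower end of that span. With a further step of this class in hand, its reaction energy at M06-2X/def2-TZVP less 3.8 kcal/mol stands for the one at ωB97M-V/def2-TZVP, allowing 0.5 kcal/mol, as far as that span reaches from the median; such a margin covers the move from one level to the other and says nothing of the error left at the second. Worked on this step, -69.8 kcal/mol less 3.8 kcal/mol makes -73.6 kcal/mol; the value computed at ωB97M-V/def2-TZVP is -74.1 kcal/mol; the two values lie 0.5 kcal/mol apart, inside the margin.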